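The reactant `CC[C:4]([CH2:2]C)([O-:6])[C:5](c1cccnc1)=[O:3]` carries on C4 two ethyl groups, the negatively charged oxygen O6 and the neighbouring carbon C5; one of the ethyl groups is attached through its methylene end, C2. C5 is a carbonyl carbon, double-bonded to O3 and attached to a pyridine ring through the third position of that ring. C4 and C5 are directly bonded, so the charged oxygen stands on the atom next to the carbonyl group. The whole change as drawn is `CC[C:4]([CH2:2]C)([O-:6])[C:5](c1cccnc1)=[O:3]>>CC[C:4](=[O:6])[C@@:5](c1cccnc1)([CH2:2]C)[O-:3]`. As drawn, from left to right, this step is an alpha-ketol rearrangement of an alkoxide, a carbon group passing from the carbinol carbon to the carbonyl carbon.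

Comparing the two sides, C4-C2 breaks and C2-C5 forms. O6-C4 rises to a double bond, and C5-O3 drops to a single bond. The formal negative charge stands on O3 in the product, and C5 there carries four different groups: O3, the ethyl group attached through C2, the pyridine ring and the carbonyl carbon C4. The drawing gives that centre one defined configuration. Reactant and product are isomers.

The drawing leaves three questions open. How high is the saddle point between these two structures? Does that height stay one number when the kind of energy is changed? And where does the product lie relative to the reactant?

As a convention for what comes, energies are given in electronic energy at ωB97M-V/def2-TZVP//B3LYP-D3(BJ)/ma-def2-SVP (with p functions on hydrogen) in a conductor-like polarizable continuum model of water and a barrier is counted from the reactant at its lowest located minimum, unless something else is named; the geometries were optimised in that medium too. The ascent to the saddle point amounts to a barrier of 22.8 kcal/mol above the reactant at its lowest located minimum, in electronic energy at ωB97M-V/def2-TZVP//B3LYP-D3(BJ)/ma-def2-SVP (with p functions on hydrogen) in a conductor-like polarizable continuum model of water.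

Zero-point energy is the vibrational energy that a molecule retains even in its lowest vibrational state. With that term included, the ascent comes out as a barrier of 20.8 kcal/mol above the reactant at its lowest located minimum, in electronic energy with zero-point energy at ωB97M-V/def2-TZVP//B3LYP-D3(BJ)/ma-def2-SVP (with p functions on hydrogen) in a conductor-like polarizable continuum model of water. Expressed as a shift, going from electronic energy to electronic energy with zero-point energy at B3LYP-D3(BJ)/ma-def2-SVP (with p functions on hydrogen) in a conductor-like polarizable continuum model of water lowers the barrier, counted from the reactant at its lowest located minimum, by 2.0 kcal/mol.

The next kind of energy is enthalpy. The calculation assigns the step a barrier of 20.8 kcal/mol above the reactant at its lowest located minimum, in enthalpy at ωB97M-V/def2-TZVP//B3LYP-D3(BJ)/ma-def2-SVP (with p functions on hydrogen) in a conductor-like polarizable continuum model of water. Passing on to free energy, the harmonic treatment yields a barrier of 20.7 kcal/mol above the reactant at its lowest located minimum, in free energy (harmonic, 1 atm) at ωB97M-V/def2-TZVP//B3LYP-D3(BJ)/ma-def2-SVP (with p functions on hydrogen) in a conductor-like polarizable continuum model of water.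

What does the treatment of low modes do to this number? With low modes after Grimme, the saddle point stands at a barrier of 20.7 kcal/mol above the reactant at its lowest located minimum, in free energy (low modes after Grimme, 1 atm) at ωB97M-V/def2-TZVP//B3LYP-D3(BJ)/ma-def2-SVP (with p functions on hydrogen) in a conductor-like polarizable continuum model of water.

Does the standard state move it in turn? With harmonic modes, the other standard state gives a barrier of 20.7 kcal/mol above the reactant at its lowest located minimum, in free energy (harmonic, 1 M) at ωB97M-V/def2-TZVP//B3LYP-D3(BJ)/ma-def2-SVP (with p functions on hydrogen) in a conductor-like polarizable continuum model of water. The Grimme treatment on that same standard state gives a barrier of 20.7 kcal/mol above the reactant at its lowest located minimum, in free energy (low modes after Grimme, 1 M) at ωB97M-V/def2-TZVP//B3LYP-D3(BJ)/ma-def2-SVP (with p functions on hydrogen) in a conductor-like polarizable continuum model of water.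

Where, then, does the path end? The step shows a reaction energy of -3.6 kcal/mol between the minima at the two ends of the path, in electronic energy at ωB97M-V/def2-TZVP//B3LYP-D3(BJ)/ma-def2-SVP (with p functions on hydrogen) in a conductor-like polarizable continuum model of water. The step has a reaction energy of -2.2 kcal/mol between the minima at the two ends of the path, in electronic energy at B3LYP-D3(BJ)/ma-def2-SVP (with p functions on hydrogen) in a conductor-like polarizable continuum model of water.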